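Two bonds have to be made and two have to be broken in `F[c:9]1nc[cH:6][n:2][n:4]1.FC(F)(F)c1ccc(C[C:1]#[CH:3])cc1>>FC(F)(F)c1ccc(C[c:1]2[c:9](F)nc[cH:6][cH:3]2)cc1.[N:2]#[N:4]`: C9-C1 and C6-C3 form, C9-N4 and N2-C6 break. The ring of `F[c:9]1nc[cH:6][n:2][n:4]1` has six atoms, three of them nitrogen. C9 carries the fluorine and is bonded to N4 and to a second ring nitrogen, while C6 bears hydrogen and is bonded to N2. C9 and C6 stand across the ring from each other. N2 and N4 are bonded to each other, and these two atoms leave as `N#N`.

In `[CH:3]#[C:1]Cc1ccc(C(F)(F)F)cc1`, C1 and C3 are the two carbons of the triple bond: C3 bears hydrogen, and C1 bears the methylene group that links it to the benzene ring with the trifluoromethyl group. C1 attaches to C9 and C3 to C6, so the two alkyne carbons span the ring across those two atoms. The ring in `F[c:9]1nc[cH:6][cH:3][c:1]1Cc1ccc(C(F)(F)F)cc1` has six atoms, one of them nitrogen. Its fluorine stands on C9, and C1, the neighbour of C9, carries the methylene group.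

The step drawn here, read from left to right, is a Diels-Alder reaction of a triazine or pyridazine with an alkyne in which dinitrogen leaves in the same kinetic step. From the saddle point the path followed at this level leads down to the aromatic ring and dinitrogen and passes the bicyclic adduct's geometry without stopping at a minimum.

Energies and bond orders come in from here on. The level is B3LYP-D3(BJ)/def2-SVP in the gas phase, the energies are given in electronic energy and a barrier is counted from the complex of the two partners, unless something else is named. Bond orders are Wiberg bond orders in the IAO basis. Where does the transition state lie? 16% of the stretch of the path in which the bonds change lies before the transition state.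

How far have C9-C1, C6-C3, C9-N4 and N2-C6 moved at that saddle point? The four forming and breaking bonds have made 20% of their change in bond order at the transition state, on average: by that measure (under 40% early, over 60% late) it is early; where it lies on the way, in per cent of the stretch, is another measure. And how do the bonds stand against each other there, pair by pair? At the transition state, C6-C3 and C9-C1 are about equally far along, and at the transition state, N2-C6 and C9-N4 are about equally far along.

How high is that transition state? The calculation finds a barrier of 25.3 kcal/mol above the complex of the two partners, in electronic energy at B3LYP-D3(BJ)/def2-SVP in the gas phase. Beside that figure stands a barrier of 27.7 kcal/mol above the complex of the two partners, in electronic energy at ωB97M-V/def2-TZVP//B3LYP-D3(BJ)/def2-SVP in the gas phase.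

What do the four bonds around C9 and C6 look like at a point past the transition state? 24% of the way along the stretch of the path in which the bonds change, the electronic energy at B3LYP-D3(BJ)/def2-SVP in the gas phase lies 21.0 kcal/mol above the complex of the two partners; C9-C1 measures 2.08 Å (bond order 0.48), C6-C3 measures 1.93 Å (0.61), C9-N4 measures 1.40 Å (1.13), N2-C6 measures 1.42 Å (1.13).

Two pairs of these bonds share a ring carbon: C9-C1 with C9-N4 at C9, and C6-C3 with N2-C6 at C6. Do the bonds of each pair change together or one after the other? Along the path C9-C1 changes before C9-N4, and along the path C6-C3 changes before N2-C6. C9-C1 reaches half of its change at 32% of the stretch of the path in which the bonds change, and C9-N4 reaches half of its change at 66% of that stretch. C6-C3 reaches half of its change at 28% of that stretch, and N2-C6 reaches half of its change at 64% of that stretch. For the two ring bonds, along the path N2-C6 and C9-N4 change together. The path runs in two stages through a single transition state, with no minimum between them.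

What are the lengths and bond orders of C9-N4 and N2-C6 at the next point? 76% of the way along the stretch of the path in which the bonds change, the electronic energy at B3LYP-D3(BJ)/def2-SVP in the gas phase lies 28.8 kcal/mol below the complex of the two partners; C9-C1 measures 1.47 Å (bond order 1.09), C6-C3 measures 1.46 Å (1.17), C9-N4 measures 1.82 Å (0.48), N2-C6 measures 1.88 Å (0.46).

At 76% of that stretch the path is not yet at its end: the energy there lies 69.1 kcal/mol above the minimum at the product end of the path. The step has a reaction energy that comes to -97.9 kcal/mol between the minima at the two ends of the path, in electronic energy at B3LYP-D3(BJ)/def2-SVP in the gas phase.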